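The forecaster looked at the two ketenes and thought of their polarization. The drawing is `BrC=[C:5]=[O:4].CO[C:2](C)=[C:1]=O>>CO[C@:2]1(C)/[C:5](=C\Br)[O:4][C:1]1=O`. As drawn, from left to right, this step is a [2+2] cycloaddition of two ketenes to a 4-alkylidene beta-lactone (the diketene type). Partner A is `[O:4]=[C:5]=CBr`, which bears O4 and C5, and partner B is `CO[C:2](C)=[C:1]=O`, which bears C1 and C2.

Reading the drawing, C2 carries the methoxy and methyl groups and is double-bonded to C1. C5 is the central carbon of partner A, with O4 on one side and the bromine-bearing carbon on the other. C2-C5 and C1-O4 are the two bonds that form. The product has a four-membered ring.

The forecaster reasoned that the methoxy group would push density into C2 and make it a soft nucleophilic carbon, but that reason is mistaken: the methoxy group donates toward the far carbon, C1, and C2 is nucleophilic through the ketene's own polarization. It reasoned that the bromine would make C5 a better electrophile. The attack of C2 on C5 should come first. Charge should then build on O4, and that oxygen would close onto C1. The forecaster expected C2-C5 to be partly formed at the saddle point. C1-O4 should still be long and only loosely engaged. With the two fragments still largely intact, the saddle point should sit early on the path. For the barrier, the forecaster argued that bringing two molecules together would cost a good deal of entropy and lift the free-energy barrier above the electronic one. It reasoned that the match of a methoxy ketene with a bromo ketene would lower the electronic cost. The forecaster judged both effects and guessed one figure for the free-energy barrier.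

Now the geometry. The search ends on a structure with a single imaginary frequency of 401i cm-1. The path runs in one stage. The ring closes with a C2-C5 distance of 1.53 Å at the product end of the path. Against that stands a C2-C5 distance of 1.98 Å at the transition state. The forecast of 2.05 Å for C2-C5 is 0.07 Å longer than the calculated value and counts as a hit.

On the oxygen side, the ring ends with a C1-O4 distance of 1.40 Å at the product end of the path. Here the matching figure is a C1-O4 distance of 2.42 Å at the transition state. The forecast of 2.55 Å for C1-O4 is 0.13 Å longer than the calculated value and counts as a hit.

Lengths say only part of it. Bond orders are Wiberg bond orders in the IAO basis and charges are IAO charges, at B3LYP-D3(BJ)/def2-SVP. The optimised structure shows C2-C5 with a bond order of 0.40 at the transition state and C1-O4 with a bond order of 0.10. The two drawn double bonds carry C2-C1 with a bond order of 1.23 and C5-O4 with a bond order of 1.64. C2-C5 has made 43% of its change in bond order, and C1-O4 has made 10% of its change in bond order. On average the two forming bonds stand at 26% of their change in bond order. C2-C5 is further along than C1-O4 at the transition state. The step has a synchronicity of 0.39 at the transition state. Next, the position on the path. The blind forecast that the transition state would be early holds: the saddle point is early.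

Now the charge on each ketene as a whole. Partner B has given up 0.39 e of charge at the transition state, and partner A has taken up 0.39 e of charge at the transition state. The orbitals at the frontier are the HOMO of partner B at -5.9 eV at B3LYP-D3(BJ)/def2-SVP and the LUMO of partner A at -2.3 eV at B3LYP-D3(BJ)/def2-SVP. The gap from the HOMO of partner B to the LUMO of partner A at B3LYP-D3(BJ)/def2-SVP, 3.6 eV, is smaller than the gap from the HOMO of partner A to the LUMO of partner B at B3LYP-D3(BJ)/def2-SVP, 5.2 eV.

That leaves the energies. What follows is free energy (harmonic, 1 atm) at ωB97M-V/def2-TZVP on geometries from B3LYP-D3(BJ)/def2-SVP in the gas phase wherever nothing else is named, with each barrier counted from the separated molecules. For the whole step the calculation has a -26.4 kcal/mol reaction energy in free energy (harmonic, 1 atm) between the separate, relaxed molecules of the two sides at ωB97M-V/def2-TZVP//B3LYP-D3(BJ)/def2-SVP in the gas phase.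

The price of bending the two ketenes comes next. On one side stands 20.0 kcal/mol of electronic energy to distort partner A into its transition-state shape at B3LYP-D3(BJ)/def2-SVP in the gas phase. On the other stands 13.7 kcal/mol of electronic energy to distort partner B into its transition-state shape at B3LYP-D3(BJ)/def2-SVP in the gas phase. Their contact brings an electronic interaction energy of -21.0 kcal/mol between the two distorted partners at the transition state at B3LYP-D3(BJ)/def2-SVP in the gas phase.

The path has a barrier in electronic energy above the separated molecules at B3LYP-D3(BJ)/def2-SVP in the gas phase that comes to 12.6 kcal/mol. The last figure is a barrier in free energy (harmonic, 1 atm) above the separated molecules at ωB97M-V/def2-TZVP//B3LYP-D3(BJ)/def2-SVP in the gas phase that comes to 29.3 kcal/mol. The blind forecast of 24.0 kcal/mol for the barrier in free energy (harmonic, 1 atm) above the separated molecules at ωB97M-V/def2-TZVP//B3LYP-D3(BJ)/def2-SVP in the gas phase lies 5.3 kcal/mol under the calculated value.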